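Note to self, the step as drawn: `c12CC([NH2+:9][C@:5]([O-:2])(OC(C)(C)C)Oc3ccccc3)(c3nc4c(cccc4[nH]3)C(N)=O)Cc2cccc1.[c:4]1(=[O:1])cccc[nH:6]1>>c1(C2([NH:9][C@:5](Oc3ccccc3)([OH:2])OC(C)(C)C)Cc3c(C2)cccc3)[nH]c2c(n1)c(ccc2)C(=O)N.[OH:1][c:4]1[n:6]cccc1`

The forecaster's first thought: the pyridone should act as a bifunctional shuttle on the substrate. The drawing shows a proton relay through 2-pyridone which converts a zwitterionic tetrahedral adduct into the neutral form.

Reading the drawing: C5 carries the tert-butoxy group, the phenoxy group, O2 with a formal negative charge and N9 with a formal positive charge. The pyridone has H6 on N6 and O1 as a carbonyl oxygen on C4. O2-H6 and H9-O1 form; N9-H9 and N6-H6 break. In the products O2 bears the former H6, O1 bears the former H9, and the formal charges on O2 and N9 are gone.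

Now the forecast, energy part. The forecaster reasoned that the adjacent charges on C5 would make the reactant very high in energy in the gas phase. It assumed that little besides contacts to the pyridone would stabilize those charges. It expected neutralizing them to be strongly downhill even after paying for the tautomer change in the shuttle. The forecaster pictured a cyclic arrangement with both protons close to their acceptors, so little heavy-atom reorganization should be needed. The reactant well should therefore be shallow. Zero-point loss in the moving protons should then trim the free energy barrier further.

Geometry part. The forecaster argued that the strong exergonicity should favour an early transition state. It reasoned that the high basicity of the oxyanion should pull H6 forward. The forecaster concluded that these two effects together should put H6 near the centre between N6 and O2. It expected H6 to lie slightly nearer O2 because an oxygen bond should be intrinsically shorter.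

Now the calculation. Both energies and geometries stem from the neural network potential OrbMol v2. For the energies, the scale is gas-phase free energy (low modes treated after Grimme, at 298 K and 1 atm), from the path's first minimum; in that minimum the molecules form a single complex.

For the step as a whole the calculation yields a reaction energy that comes to -1.9 kcal/mol between the two end minima, with the products still together as one complex. At this level, and between these two complexes, the step is less downhill than the forecaster expected. How high is the climb? This step has a barrier that comes to 2.1 kcal/mol. The blind guess of 3.0 kcal/mol for the barrier proved 0.9 kcal/mol too high. Just one starting conformer and arrangement of the partners was followed.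

What do the changing bonds look like at the transition state? The Wiberg bond orders stem from GFN2-xTB. On the H9 side the structure has an N9-H9 bond order of 0.39 in the transition state and an H9-O1 bond order of 0.47. On the H6 side it has an N6-H6 bond order of 0.62 and an O2-H6 bond order of 0.27. The two carbon-oxygen bonds come next, with a C5-O2 bond order of 1.20 and an O1-C4 bond order of 1.31.

Distances for H9: the reactant has N9-H9 at 1.05 Å at the path's reactant end, and the transition state has an N9-H9 separation of 1.33 Å at the saddle. On the receiving oxygen, the transition state has an H9-O1 length of 1.18 Å at the transition state, and the product has H9-O1 of length 0.99 Å at the path's product end.

Two distances remain, both on H6. The reactant has N6-H6 of length 1.04 Å at the reactant end, and the transition state has N6-H6 of length 1.14 Å in the transition structure. The forecast of 1.27 Å for N6-H6 turned out 0.13 Å too long. On the oxyanion side, the product has O2-H6 of length 1.00 Å at the path's end, and the transition state has O2-H6 of length 1.37 Å in the transition structure. The forecast of 1.21 Å for O2-H6 turned out 0.16 Å too short. The potential was fitted to ωB97M-V/def2-TZVPD. The energy of the saddle point was lowered by three tenths of a kcal/mol, to match DFT on like steps.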